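One bond has to be made and one broken in `CCO[C@@H:1]([CH:6]=[CH2:9])[O:4][C:2](N(C)C)=[CH2:3]>>CCO/[CH:1]=[CH:6]/[CH2:9][CH2:3][C:2](N(C)C)=[O:4]`: C3-C9 forms between two terminal methylene carbons, and O4-C1 breaks. The starting material is a single open-chain molecule, and the atoms that matter run in a line of six, from C9 through C6, C1, O4 and C2 to C3. At one end, C9 is double-bonded to C6; at the other, C3 is double-bonded to C2. C1 is a stereocentre with two oxygens on it: O4 and the oxygen of an ethoxy group. It also carries one hydrogen and the vinyl group made up of C6 and C9. C2 carries a dimethylamino group and is joined to O4. The double bonds move along the chain as the two main bonds change: C6-C9 drops to a single bond and C1-C6 rises to a double bond, while C3-C2 drops to a single bond and C2-O4 rises to a double bond. What is new in the product is a dimethylamide at C2 and an enol ether at C1, with the ethoxy group and the carbon chain trans across the new double bond; C3 and C9 are now neighbouring methylene groups.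

Of this reaction's class 41 reactions are computed by us and summarised on a card (the numbers of one class's reactions, counted together); each is, as drawn, a Claisen-type [3,3]-sigmatropic rearrangement of an allyl vinyl or allyl aryl ether, sulfide or amine; these reactions all start from an allyl vinyl ether with a group on its oxygen-bearing allyl carbon and a methoxy or dimethylamino group on its oxygen-bearing vinyl carbon; the card takes, of each reaction, the path that passes through a chair-shaped saddle point and forms the new stereogenic double bond in the (E) form. At ωB97M-V/def2-TZVP//B3LYP-D3(BJ)/def2-SVP in the gas phase, all energies are electronic; a barrier counts from the minimum at the reactant end of the path. From 18.9 kcal/mol to 23.7 kcal/mol run the middle eight tenths of the card's barriers; the median of all is 20.5 kcal/mol. The card's test on itself: each member is left out in turn and given the median of the others; the mean absolute error is 1.6 kcal/mol, and 68% of the estimates lie within two kcal/mol. For this reaction, left out of the count, the card says 20.6 kcal/mol. Computed, this reaction's barrier comes to 20.4 kcal/mol. Among the card's barriers this one lies inside the span that holds eight of ten. At 0.2 kcal/mol too high, the estimate's miss is smaller than the card's mean error of 1.6 kcal/mol. At the saddle point, C3-C9 measures 2.41 Å to 2.64 Å in eight of ten of the card's reactions, 2.53 Å by the card's estimate and 2.58 Å in the calculation; O4-C1 measures 1.83 Å to 1.89 Å in eight of ten of the card's reactions, 1.87 Å by the card's estimate and 1.93 Å in the calculation.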